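`N#Cc1ccc([B:4](c2ccc(C#N)cc2)[CH2:9][C:8]#[N:3])cc1`

Boron B4 carries two aryl rings, each with a cyano group, and the methylene carbon C9. C9 is joined to C8, the carbon of a third cyano group, and N3 is the nitrogen of that group. The step as drawn is `N#Cc1ccc([B:4](c2ccc(C#N)cc2)[CH2:9][C:8]#[N:3])cc1>>N#Cc1ccc([B:4](c2ccc(C#N)cc2)[N:3]=[C:8]=[CH2:9])cc1`.

The step drawn here, read from left to right, is a 1,3 shift of boron from carbon to nitrogen in alpha-boryl nitriles.

What changes on paper? B4-N3 forms and B4-C9 breaks. C9-C8 gains double-bond character, and C8-N3 is drawn as a double bond in the product. The aryl rings are drawn alike on both sides.

How high should the barrier be? The forecaster pictured B4, C9, C8 and N3 closed into a ring at the saddle point. It reasoned that the lone pair on N3 would donate into the empty orbital on boron. That help should ease the shift. The forecaster expected a cost from the bending of the nitrile. It concluded that the barrier would stand above those of the most facile boron migrations.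

Which end of the step should lie lower? The forecaster reasoned that the two cyano-bearing rings would make boron strongly electron-poor. It expected that to favour the nitrogen-bound form, with its strong boron-nitrogen bond. The loss of pi stabilization on forming a ketenimine should work against that. The forecaster concluded that the boron-nitrogen bond would prevail and that the product would lie below the reactant.

So what does the climb come to? For the numbers that follow, unless the sentence names something else, read every energy as electronic energy at ωB97M-V/def2-TZVP on geometries from B3LYP-D3(BJ)/def2-SVP in the gas phase and every barrier as measured from the reactant at its lowest located minimum. The calculation places the saddle point at a barrier of 24.7 kcal/mol at ωB97M-V/def2-TZVP//B3LYP-D3(BJ)/def2-SVP in the gas phase, in electronic energy, above the reactant at its lowest located minimum. The blind forecast of 22.0 kcal/mol for the barrier in electronic energy above the reactant at its lowest located minimum at ωB97M-V/def2-TZVP//B3LYP-D3(BJ)/def2-SVP in the gas phase came out 2.7 kcal/mol too low.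

What happens to that number as the kind of energy changes? Zero-point energy enters first, and the saddle point then stands at a barrier of 23.5 kcal/mol at ωB97M-V/def2-TZVP//B3LYP-D3(BJ)/def2-SVP in the gas phase, in electronic energy with zero-point energy, above the reactant at its lowest located minimum. Enthalpy comes next, with a barrier of 23.0 kcal/mol at ωB97M-V/def2-TZVP//B3LYP-D3(BJ)/def2-SVP in the gas phase, in enthalpy, above the reactant at its lowest located minimum. The harmonic treatment of free energy gives a barrier of 24.6 kcal/mol at ωB97M-V/def2-TZVP//B3LYP-D3(BJ)/def2-SVP in the gas phase, in free energy (harmonic, 1 atm), above the reactant at its lowest located minimum. The treatment of the low modes then brings a barrier of 24.1 kcal/mol at ωB97M-V/def2-TZVP//B3LYP-D3(BJ)/def2-SVP in the gas phase, in free energy (low modes after Grimme, 1 atm), above the reactant at its lowest located minimum.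

The standard state of a free energy is the reference pressure or concentration at which each dissolved species is counted. On the molar standard state, the harmonic treatment has a barrier of 24.6 kcal/mol at ωB97M-V/def2-TZVP//B3LYP-D3(BJ)/def2-SVP in the gas phase, in free energy (harmonic, 1 M), above the reactant at its lowest located minimum. The low-mode treatment there has a barrier of 24.1 kcal/mol at ωB97M-V/def2-TZVP//B3LYP-D3(BJ)/def2-SVP in the gas phase, in free energy (low modes after Grimme, 1 M), above the reactant at its lowest located minimum.

From where is the climb counted? The values so far start at the reactant at its lowest located minimum. The minimum at the reactant end of the path is a second zero, and from it the calculation has a barrier of 24.7 kcal/mol at ωB97M-V/def2-TZVP//B3LYP-D3(BJ)/def2-SVP in the gas phase, in electronic energy, above the minimum at the reactant end of the path.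

Where does the step lead? The path ends with a -2.3 kcal/mol reaction energy at ωB97M-V/def2-TZVP//B3LYP-D3(BJ)/def2-SVP in the gas phase, in electronic energy, between the minima at the two ends of the path. The step also has a -2.3 kcal/mol reaction energy at ωB97M-V/def2-TZVP//B3LYP-D3(BJ)/def2-SVP in the gas phase, in electronic energy, between the reactant and the product, each at its lowest located minimum. The calculation also reports a -9.1 kcal/mol reaction energy at B3LYP-D3(BJ)/def2-SVP in the gas phase, in electronic energy, between the minima at the two ends of the path. The blind forecast of -5.0 kcal/mol for the reaction energy in electronic energy between the reactant and the product, each at its lowest located minimum at ωB97M-V/def2-TZVP//B3LYP-D3(BJ)/def2-SVP in the gas phase came out 2.7 kcal/mol too low.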